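`COC(OC)[C:3]([C-:1](C(F)(F)F)[N+:2](C)=[CH2:6])=[O:7]>>COC(OC)[C:3]1=[C:1](C(F)(F)F)[N:2](C)[CH2:6][O:7]1`

`CCC[C:3]([C-:1](C(F)(F)F)[N+:2](C)=[CH2:6])=[O:7]>>CCC[C:3]1=[C:1](C(F)(F)F)[N:2](C)[CH2:6][O:7]1`

As drawn, from left to right, either reaction is a ring closure of an acyl azomethine ylide to a 4-oxazoline.

The single change between the two structures lies in the group on C3: the dimethoxymethyl member bears there a carbon with one hydrogen and two methoxy groups, the propyl member a straight chain of three carbons. The rest of the two reactants is the same. Each reactant is an open-chain molecule with formal charges on neighbouring atoms: C1 is drawn as the negative carbon and N2 as the positive nitrogen. C1 bears a trifluoromethyl group and is bonded to C3, the carbonyl carbon, whose double bond goes to O7. N2 bears a methyl group and is joined by a double bond to C6, a methylene end. As drawn, one bond forms, C6-O7, and no bond breaks. C3-O7 drops to a single bond, N2-C6 drops to a single bond, and C1-C3 rises to a double bond. O7 and C6 are the two ends of the chain O7, C3, C1, N2, C6, so the new bond closes a ring. The varied group stands directly on C3, a ring member whose bonds to O7 and C1 change order, and C3 is itself bonded to O7, one end of the new bond. Each product is neutral, with a five-membered ring of one oxygen, one nitrogen and three carbons. In it the trifluoromethyl group stays on C1, the methyl group on N2 and the varied group on C3.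

At 1.0 kcal/mol or less a gap counts as too close to call; every barrier below is computed at B3LYP-D3(BJ)/def2-SVP in the gas phase; each structure is optimised at B3LYP-D3(BJ)/def2-SVP, and the harmonic frequencies are computed on it at the same level; both members' barriers are counted from the reactant at its lowest located minimum; for the free energies every molecule counts as an ideal gas at 1 atm and 298.15 K.

The dimethoxymethyl member's barrier stands at 5.2 kcal/mol and the propyl member's at 3.5 kcal/mol in electronic energy; the gap is 1.7 kcal/mol, and the lower barrier is the propyl member's.

In free energy one finds a barrier of 5.2 kcal/mol for the dimethoxymethyl member and of 3.4 kcal/mol for the propyl member: the propyl member has the lower barrier, by 1.8 kcal/mol.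

The change from electronic energy to free energy moves the dimethoxymethyl member's barrier by 0.0 kcal/mol and the propyl member's by -0.1 kcal/mol; the propyl member's barrier less the dimethoxymethyl member's makes a gap of -1.7 kcal/mol before the change and of -1.8 kcal/mol after, a move of 0.1 kcal/mol.

Among 30 counted pairs that 33 reactions of the class form, a gap moves by 0.3 kcal/mol in the median where a barrier moves by 0.4 kcal/mol (sizes alone), and by 0.4 kcal/mol or less in eight pairs of ten; 16 of the pairs have a gap that is called in electronic energy: in free energy the order is kept in 16 of these, turned round in none and too close to call in none; the class's count takes in this pair too.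

As for a further pair of this class, the gap in free energy is usually found within 0.4 kcal/mol of the gap in electronic energy; the barriers themselves move somewhat further: 0.4 kcal/mol in the median against 0.3 kcal/mol, less than twice as far; how true the harmonic treatment is lies outside these numbers.

With 0.1 kcal/mol, the move of this pair's gap lies within the allowance of 0.4 kcal/mol; and the order stands: the lower barrier is the propyl member's in electronic energy and in free energy.

How often such an estimate holds was counted on some computed cases of the class; for further cases it may hold less often.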